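`NC(=O)/[CH:3]=[CH:8]/[C:1](=[O:2])[NH2:9]`

Each carbon of the double bond C3-C8 carries one hydrogen and one carboxamide group, as drawn in `NC(=O)/[CH:3]=[CH:8]/[C:1](=[O:2])[NH2:9]>>NC(=O)[CH:3]([CH:8]=[C:1]=[O:2])[NH2:9]`. A carbon-nitrogen bond forms, a carbon-nitrogen bond breaks, a carbon-carbon single bond becomes a double bond and a carbon-carbon double bond becomes a single bond: this pattern the step shares with the other members of its class, steps that start from one molecule, all from two public data sets, all recomputed at one level. The sorting looks at the changing bonds and at which of them share an atom, at nothing beyond in the molecule; the members hold up to 9 non-hydrogen atoms. The reactant is a diamide on a chain of four carbons, with the double bond drawn trans between its two inner carbons. C8 is bonded to the carbonyl carbon C1, which holds O2 as its carbonyl oxygen and N9 as the nitrogen of its amino group. C3 is bonded to the carbonyl carbon of the other amide group. Along the chain, C1 and C8 lie between N9 and C3. In this step the new bond N9-C3 forms and C1-N9 breaks, while C3-C8 drops to a single bond and C1-C8 rises to a double bond. At the saddle point N9, C1, C8 and C3 form a ring of four atoms, and O2 lies outside it. The product is a ketene: C8, C1 and O2 are joined in a row by two double bonds, and C3 is a saturated carbon bearing the amino group of N9 beside its amide group and one hydrogen. One level throughout, B3LYP-D3(BJ)/def2-SVP, gas phase, geometries and harmonic frequencies included; in this class one molecule passes through the saddle point; each barrier is taken from the minimum at the reactant end of the path. Zero-point energy is what a molecule's vibrations keep at absolute zero; a barrier takes in its change from starting point to saddle point. This step's barrier goes from 58.9 kcal/mol in electronic energy to 58.2 kcal/mol with zero-point energy: by -0.7 kcal/mol. The class is counted over 165 steps: their median correction is -1.8 kcal/mol, and four in five of them fall between -2.9 kcal/mol and -1.1 kcal/mol; the step told here lies over that range. With 1.8 kcal/mol taken off, the electronic barrier met the barrier with zero-point energy within 1.1 kcal/mol in at least four of five counted steps; the same serves for a further step of the class. On this step the rule predicts 57.1 kcal/mol, the calculation finds 58.2 kcal/mol, 1.1 kcal/mol away, inside the margin; the margin is the greater distance from the median to an end of the range, so a step past the end nearer the median may still fall inside it.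

How often such an estimate holds was counted on some computed cases of the class; for further cases it may hold less often.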